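As drawn in `C[c:5]1[n:8][n:7](-c2ccoc2)[c:1](=O)[o:2]1>>C[C:5]#[N+:8][N-:7]c1ccoc1.O=[C:1]=[O:2]`, a methyl group sits on C5, a furan ring on N7, and an exocyclic oxygen on C1. The furan ring is joined to N7 through a carbon that has no bond to the furan oxygen. The reactant is a five-membered ring of three heteroatoms and two carbons, with its two nitrogens adjacent. N8 bears no substituent and stands between C5 and N7, while O2 links C1 and C5, and C1, a carbonyl carbon, has N7 and O2 as its ring neighbours. The reaction takes this ring apart at two bonds and yields two molecules: C5-O2 breaks and N7-C1 breaks. C1 leaves with O2 and its exocyclic oxygen as carbon dioxide, where C1-O2 rises to a double bond. The other product is an open-chain nitrile imine, in which C5 and N8 share a triple bond, N8 carries a formal positive charge and N7 a formal negative charge.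

This reaction's class has a card (a summary in numbers, counted over reactions of one class), which rests on 47 reactions of our own computing; each is, as drawn, a loss of carbon dioxide from a 1,3,4-oxadiazol-2(3H)-one to a nitrile imine; without exception they start from a 3-methyl-1,3,4-oxadiazol-2-one with an aryl or hetaryl group at position 5, a 3-ethyl-1,3,4-oxadiazol-2-one with an aryl or hetaryl group at position 5, or a 5-methyl-1,3,4-oxadiazol-2-one with an aryl or hetaryl group on nitrogen 3. The setting: electronic energy, ωB97M-V/def2-TZVP//B3LYP-D3(BJ)/def2-SVP, the gas phase; a barrier is measured from the minimum at the reactant end of the path. The card's barriers have a median of 60.2 kcal/mol; eight of ten lie between 58.5 kcal/mol and 62.3 kcal/mol. The card checks itself: one member is left out and estimated by the median of the rest, and so each in turn; the mean miss is 1.3 kcal/mol, and for 79% of the members the estimate comes within two kcal/mol. For this reaction, left out of the count, the card says 60.2 kcal/mol. The calculation on this reaction itself puts the barrier at 59.9 kcal/mol. Against the card's middle eight tenths this barrier lies inside the span. The estimate missed by 0.3 kcal/mol, too high; that is smaller than the card's mean error of 1.3 kcal/mol. At the saddle point, C5-O2 measures 2.28 Å to 2.48 Å in eight of ten of the card's reactions, 2.46 Å by the card's estimate and 2.40 Å in the calculation; N7-C1 measures 1.66 Å to 1.77 Å in eight of ten of the card's reactions, 1.68 Å by the card's estimate and 1.71 Å in the calculation.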